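`CC[N+:9](=[CH2:6])[C-:7](C#N)[C:2](CC(C)C)=[O:3]>>CC[N:9]1[CH2:6][O:3][C:2](CC(C)C)=[C:7]1C#N`

`CC[N+:9](=[CH2:6])[C-:7](C#N)[C:2](C1CCCC1)=[O:3]>>CC[N:9]1[CH2:6][O:3][C:2](C2CCCC2)=[C:7]1C#N`

Each of the two reactions drawn here, read from left to right, is a ring closure of an acyl azomethine ylide to a 4-oxazoline.

The single change between the two structures is the group on C2: an isobutyl group in the isobutyl member, a cyclopentyl group in the cyclopentyl member. Every other atom is the same in both. Each reactant is an open chain with formal charges: N9 carries the positive charge, an ethyl group and a double bond to the methylene carbon C6, and C7 carries the negative charge, a cyano group and the acyl carbon C2, whose double bond runs to O3. In both members the reaction joins the two ends of this chain: C6-O3 forms, and no bond breaks. C2-O3 drops to a single bond, C7-C2 rises to a double bond, and N9-C6 drops to a single bond. The varied group stands directly on C2, an atom of the new ring that is bonded to O3, one of the two atoms of the new bond; the isobutyl group is attached through a methylene carbon, the cyclopentyl group through a ring carbon. Each product is a neutral oxazoline. Its ring has five members. The ring runs through N9, C6, O3, C2 and C7, and the ethyl group, the cyano group and the varied group stay on N9, C7 and C2.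

Each structure is the one optimised at B3LYP-D3(BJ)/def2-SVP, whatever the level of its energy; the zero of both barriers is the reactant at its lowest located minimum; every barrier below is an electronic energy in the gas phase; a gap is called only where it is larger than 1.0 kcal/mol.

The barriers at B3LYP-D3(BJ)/def2-SVP are 8.8 kcal/mol for the isobutyl member and 10.0 kcal/mol for the cyclopentyl member: the isobutyl member has the lower barrier, by 1.2 kcal/mol.

At ωB97M-V/def2-TZVP, the isobutyl member has a barrier of 7.0 kcal/mol and the cyclopentyl member one of 8.0 kcal/mol: 1.0 kcal/mol apart, and so too close to call.

Between B3LYP-D3(BJ)/def2-SVP and ωB97M-V/def2-TZVP the two barriers move by -1.8 kcal/mol (the isobutyl member) and -2.0 kcal/mol (the cyclopentyl member); the gap, the cyclopentyl member's barrier less the isobutyl member's, goes from +1.2 kcal/mol to +1.0 kcal/mol: a move of 0.2 kcal/mol.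

Across 30 counted pairs of 33 reactions in this class, a single barrier moves by a median of 2.2 kcal/mol, the gap of a pair by a median of 0.4 kcal/mol, signs left aside; eight of ten gaps stay within 0.6 kcal/mol; of the 16 pairs with a called gap at B3LYP-D3(BJ)/def2-SVP the order is the same at ωB97M-V/def2-TZVP for 12, the other way round for none and too close to call for 4; this pair is one of those counted.

With a further pair of the class in view, the gap at B3LYP-D3(BJ)/def2-SVP carries over to ωB97M-V/def2-TZVP as it is, within 0.6 kcal/mol in eight cases of ten; the barriers themselves move at least twice as far: 2.2 kcal/mol in the median against 0.4 kcal/mol; these numbers leave aside how near either level comes to the truth.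

The gap of this pair moves by 0.2 kcal/mol, which lies within the 0.6 kcal/mol that covers eight cases of ten; the order of the two is called at B3LYP-D3(BJ)/def2-SVP and too close to call at ωB97M-V/def2-TZVP.

How often such an estimate holds was counted on some computed cases of the class; for further cases it may hold less often.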